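`C=CC[C@H]1C[C@@H:5]2[CH:2]=[CH:6][C@@:9]1(C(=O)OC)[C:7](=O)[O:3]2`

What exactly sits on the reacting atoms? C9 is quaternary: it carries the ester group, the bridging carbonyl carbon C7, the alkene carbon C6 and a ring carbon that bears the allyl group. C5 carries one hydrogen, the bridging oxygen O3, the alkene carbon C2 and a ring methylene. C7 and O3 are bonded to each other, and C7 also holds the carbonyl oxygen. The step as drawn is `C=CC[C@H]1C[C@@H:5]2[CH:2]=[CH:6][C@@:9]1(C(=O)OC)[C:7](=O)[O:3]2>>C=CC[C@H]1C[CH:5]=[CH:2][CH:6]=[C:9]1C(=O)OC.O=[C:7]=[O:3]`. As drawn, from left to right, this step is a retro-Diels-Alder loss of carbon dioxide from the bicyclic adduct of a 2-pyrone and an alkene.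

Which bonds must go? C9-C7 breaks and C5-O3 breaks. The bridge of C7, O3 and the carbonyl oxygen leaves as carbon dioxide, in which O3-C7 is a double bond. In the drawn diene, C9-C6 and C2-C5 are double bonds and C6-C2 is a single bond. The drawing leaves open how the two breaking bonds go, and a sceptic takes no word for it.

The forecaster reasoned that the two bonds would loosen in the same event, through a single transition state. The forecaster judged C9-C7 an intrinsically strong carbon-carbon bond. It reasoned that oxygen would tolerate partial negative charge well, so the carbon-oxygen bond should stretch earlier and the carbon-carbon bond should lag somewhat behind. The forecaster expected this loss of carbon dioxide to be thermally demanding. The forecaster concluded that the release of carbon dioxide and the conjugation in the diene would make the step strongly downhill and would pull the transition state toward the middle of the path.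

Now to the calculation. Barriers are counted from the minimum at the reactant end of the path; unless something else is named they are given in electronic energy, in the gas phase, at B3LYP-D3(BJ)/def2-SVP. By bond order is meant the Wiberg bond order in the IAO basis.

What do C9-C7 and C5-O3 look like near the saddle point? 49% into the stretch of the path in which the bonds change, the electronic energy at B3LYP-D3(BJ)/def2-SVP in the gas phase stands at 28.6 kcal/mol above the minimum at the reactant end of the path; C9-C7 is 1.81 Å long (bond order 0.57), C5-O3 is 2.14 Å long (0.30).

Where does the transition state lie? The transition state lies at 51% of the stretch of the path in which the bonds change. The blind forecast that the transition state would be central holds: judged by how far the bond changes have come, the transition state is central.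

How high is that saddle point? The calculation gives a barrier of 28.6 kcal/mol in electronic energy above the minimum at the reactant end of the path at B3LYP-D3(BJ)/def2-SVP in the gas phase. Beside it stands a barrier of 35.6 kcal/mol in electronic energy above the minimum at the reactant end of the path at ωB97M-V/def2-TZVP//B3LYP-D3(BJ)/def2-SVP in the gas phase. On the height, the blind forecast of 33.0 kcal/mol for the barrier in electronic energy above the minimum at the reactant end of the path at B3LYP-D3(BJ)/def2-SVP in the gas phase lies 4.4 kcal/mol over the calculated value.

Do C5-O3 and C9-C7 move together or one after the other? C5-O3 is half changed at 38% of the stretch of the path in which the bonds change, and C9-C7 is half changed at 58% of that stretch. The blind forecast that C5-O3 would change before C9-C7 along the path holds: along the path C9-C7 lags behind C5-O3. The forecast that the path would run in one stage holds: the path runs in one stage.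

What remains of C9-C7 and C5-O3 toward the close of the stretch? 96% into the stretch of the path in which the bonds change, the electronic energy at B3LYP-D3(BJ)/def2-SVP in the gas phase stands at 8.3 kcal/mol above the minimum at the reactant end of the path; C9-C7 is 2.36 Å long (bond order 0.09), C5-O3 is 2.45 Å long (0.02).

The point at 96% of that stretch is not the path's end: its energy stands 22.2 kcal/mol above the minimum at the product end of the path. The step has a -13.9 kcal/mol reaction energy in electronic energy between the minima at the two ends of the path at B3LYP-D3(BJ)/def2-SVP in the gas phase.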